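Which bond forms in this step, and which one breaks? Begin with the drawing: `[Pd+:2](<-[P:3](C(C)(C)C)(C(C)(C)C)C)(<-[OH:4][B-:1]1(OCCO1)[c:5]1ccc(F)cc1)[c:6]1cc(c(nc1C)OCc1ccc(cc1)F)C(=O)NC1CCCCCC1>>[Pd:2]([c:6]1c(nc(OCc2ccc(cc2)F)c(c1)C(NC1CCCCCC1)=O)C)([c:5]1ccc(F)cc1)(<-[P:3](C(C)(C)C)(C)C(C)(C)C)<-[OH:4][B:1]1OCCO1`. C5 leaves B1 for Pd2. The step is an aryl transfer from boron to palladium (a transmetalation). Now read the left side atom by atom. Pd2 holds C6, a ring carbon of a pyridine. That ring also carries a methyl group, a para-fluorobenzyloxy group and an amide whose nitrogen bears a cycloheptyl ring. Pd2 carries di-tert-butylmethylphosphine through P3. The last arrow comes from O4, a hydroxy oxygen that also sits on B1, and this oxygen ties the boron unit to the metal. B1 belongs to a five-membered ring, closed by its ring oxygens and an ethane-diyl chain, and it also holds C5 of a para-fluorophenyl group. That para-fluorophenyl group is the one that moves. On the right side, Pd2 holds both aryl carbons, C5 and C6, along with P3 and O4, while B1 keeps its oxygens alone. The structures and energies were taken from the neural network potential OrbMol v2. Does the moving carbon already touch the metal before the step begins? The drawing leaves it out, but C5 bridges B1 and Pd2 from the start. And how do the groups stand round the metal as the transfer goes on? At the top of the barrier C5 stands opposite P3, and O4 opposite C6. Follow the new bond first: Pd2-C5 goes from 2.36 Å through 2.15 Å at the top of the barrier to 2.04 Å. Then follow the old one: in the starting form C5-B1 is 1.64 Å, at the top of the barrier 1.99 Å. In the starting form the total of the angles between the oxygens at B1 is 325°, at the top of the barrier 342°, in the final form 360°. The angle C6-Pd2-C5 is 103° in the starting form, 91° at the top of the barrier and 85° in the final form. The angle C6-Pd2-O4 reads 168° at the top of the barrier, against 172° in the starting form and 172° in the final form. At the top of the barrier Pd2-P3 reads 2.33 Å; it is 2.27 Å in the starting form and 2.40 Å in the final form. The potential was built to copy ωB97M-V/def2-TZVPD. How much energy does the step need, and what does it give back? Counting starts at the starting form, with gas-phase electronic energy, unless noted. The transfer passes over a barrier of 11.1 kcal/mol in electronic energy. The barrier comes from one starting conformer. The thermal counterpart is 10.3 kcal/mol as the free energy of activation at 298 K (low modes after Grimme). Counted from the start, the final form is 1.5 kcal/mol lower in electronic energy. In free energy at 298 K the end lies at -2.2 kcal/mol against the start. From the end of the step, the way to the top takes a return barrier of 12.6 kcal/mol in electronic energy. No further arrangement of the groups round palladium was computed.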